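`C/[N:9]=[N+:1](\C)[N-:5]c1ccc(F)cc1.FC(F)(F)[C:7]#[CH:3]>>C[N:9]1[N:1](C)[N:5](c2ccc(F)cc2)[CH:3]=[C:7]1C(F)(F)F`

`C/[N:9]=[N+:1](\C)[N-:5]c1ccccc1.FC(F)(F)[C:7]#[CH:3]>>C[N:9]1[N:1](C)[N:5](c2ccccc2)[CH:3]=[C:7]1C(F)(F)F`

One class holds both reactions shown: taken from left to right as drawn, either one is a 1,3-dipolar cycloaddition of an azimine to an alkyne.

Both reactions use the same alkyne, with a trifluoromethyl group on C7 and a hydrogen on C3, and both use an azimine built on a chain of three nitrogens, N9, N1 and N5, with a methyl group on N9 and another on N1. On the left-hand side of each reaction, these are two separate molecules. In the azimine, N9 is doubly bonded to N1, N1 carries a formal positive charge and N5 a formal negative charge. The right-hand side of each reaction is one molecule with a ring of five atoms: N9, N1, N5, C3 and C7. That ring has two bonds that the left-hand side lacks, N9-C7 and N5-C3. No link between labelled atoms is gone altogether. N9-N1 drops to a single bond, and C7-C3, a triple bond on the left, is a double bond on the right. The product is drawn with no formal charges on N1 and N5.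

The one group that is changed is the ring on N5: the 4-fluorophenyl member has a 4-fluorophenyl group there, and the phenyl member has a phenyl group. On both sides of each reaction, this group sits directly on N5, an atom that takes on a new bond. The fluorine of the 4-fluorophenyl member stands further off, on the ring carbon opposite the one bonded to N5.

Either member's reaction energy is a difference between the separate, relaxed molecules of the two sides: right-hand side less left-hand side; only the medium changes; the reaction energies stay electronic and at B3LYP-D3(BJ)/def2-SVP; the four numbers rest on the structures optimised in the gas phase; which member has the lower, that is the more negative, reaction energy is said only for differences above 1.0 kcal/mol.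

The 4-fluorophenyl member's reaction energy in the gas phase amounts to -62.3 kcal/mol, the phenyl member's to -63.7 kcal/mol; the two differ by 1.4 kcal/mol, with the phenyl member the lower.

For the reaction energy in a conductor-like polarizable continuum model of acetonitrile the calculation returns -58.3 kcal/mol for the 4-fluorophenyl member and -59.2 kcal/mol for the phenyl member; with a difference of 0.9 kcal/mol no lower member is named.

Run the phenyl member's reaction forwards and the 4-fluorophenyl member's backwards, on paper: the energy of that exchange is the phenyl member's reaction energy less the 4-fluorophenyl member's.

The step from the gas phase to the conductor-like model of acetonitrile changes the reaction energy of the 4-fluorophenyl member by +4.0 kcal/mol and that of the phenyl member by +4.5 kcal/mol: the difference goes from -1.4 kcal/mol to -0.9 kcal/mol, a change of 0.5 kcal/mol.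

From 377 reactions of this class 570 pairs were formed and counted: a pair's difference changes by a median of 1.4 kcal/mol, against 6.7 kcal/mol for a reaction energy alone, both as sizes; in eight pairs out of ten the change is 3.1 kcal/mol or less; for the 447 pairs that can be ranked in the gas phase, the ranking in the conductor-like model of acetonitrile is the same in 399, reversed in 4 and too close to call in 44; that count includes this pair.

If the pair is a new one of this class, no correction is applied: the difference in the gas phase is taken over in the conductor-like model of acetonitrile, and eight times out of ten that misses by 3.1 kcal/mol or less; in 399 of the 447 ranked pairs the lower member stays the same; single reaction energies are shifted at least twice as much, 6.7 kcal/mol against 1.4 kcal/mol in the median; the 3.1 kcal/mol reflects how the differences scatter, not how accurate the continuum model is.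

The rule, applied to this pair, misses by 0.5 kcal/mol, within the 3.1 kcal/mol allowed; in the gas phase the lower reaction energy belongs to the phenyl member; in the conductor-like model of acetonitrile the call is too close.

How often such an estimate holds was counted on some computed cases of the class; for further cases it may hold less often.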